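The forecaster saw the two drawn molecules, the bonds that change, the level of theory and the medium, and no computed number at all. Partner A is `N#C[C:7]1=[CH:1]C(=O)C=CC1=O`, which bears C1 and C7, and partner B is `[O:8]=[C:3]([O:4][OH:9])C(F)(F)F`, which bears C3, O4, O8, O9 and H9. As drawn, C1 and C7 share a double bond inside a six-membered ring that also holds two carbonyl groups, and C7 bears a cyano group. In partner B a trifluoromethyl group stands on C3, and the chain runs from C3 through O4 to O9, which bears H9. On the way to the products C7-O9 forms and C1-O9 forms, so a three-membered ring closes. In the same step O9-O4 breaks, O9-H9 breaks and H9-O8 forms.

The forecaster reasoned that the carbonyl groups and the cyano group pull electron density out of the double bond that O9 has to attack. It reasoned that the trifluoromethyl group makes the peroxide oxygen strongly electrophilic, but that this would only partly compensate. The barrier was therefore expected to lie above that of an ordinary alkene, and the forecaster thought that bringing two molecules together in the gas phase would add an entropic cost. Because the alkene seemed so poor in electrons, the forecaster argued that much bonding should develop before the peroxide bond gives way, and it concluded that the transition state would be late. The bond to the cyano-bearing carbon was expected to be the longer of the two new carbon-oxygen bonds, since the forecaster judged that carbon to be the more substituted and, mistakenly, the more electron-deficient; the cyano group in fact makes the far carbon, C1, the more electron-poor end of the double bond. The proton was expected to be largely shared between its two oxygen atoms at the saddle point.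

The geometry comes before the energy. The optimised saddle point has a single imaginary frequency of 521i cm-1 and shows C7-O9 at 2.22 Å at the transition state. The forecast of 2.15 Å for C7-O9 came out 0.07 Å too short, which counts as a hit. For the two carbon-oxygen contacts, C1-O9 at the transition state, 1.84 Å, is shorter than C7-O9, 2.22 Å. The peroxide bond starts with O9-O4 at 1.43 Å at the reactant end of the path and is found with O9-O4 at 1.83 Å at the transition state. The proton is the next question: H9-O8 at the transition state, 1.63 Å, is longer than O9-H9, 1.02 Å. On the contact of H9 with the carbonyl oxygen, the blind forecast of 1.35 Å for H9-O8 at the transition state came out 0.28 Å too short.

How far has each bond come? A convention is needed here: by bond order is meant the Wiberg bond order in the IAO basis, by charge the IAO charge, at B3LYP-D3(BJ)/def2-SVP. On that scale C1-O9 has made 49% of its change in bond order at the transition state, and O9-O4 has made 49% of its change in bond order. For the second carbon-oxygen bond, C7-O9 has made 25% of its change in bond order. In the proton transfer H9-O8 has made 14% of its change in bond order, while O9-H9 has made 13% of its change in bond order. Over the whole set, on average the several forming and breaking bonds stand at 30% of their change in bond order. As to the place of the saddle point on the path, the blind forecast that the transition state would be late does not hold: the transition state is early.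

The height of the saddle point remains, and with it a second convention: unless something else is named, an energy here is a free energy (harmonic, 1 atm) at PBE0-D3(BJ)/def2-SVP on geometries from B3LYP-D3(BJ)/def2-SVP in the gas phase, and a barrier is counted from the separated molecules. The products are reached with a reaction energy in free energy (harmonic, 1 atm) between the separate, relaxed molecules of the two sides at PBE0-D3(BJ)/def2-SVP//B3LYP-D3(BJ)/def2-SVP in the gas phase that comes to -44.6 kcal/mol. Partitioned between the two molecules, the 3.4 kcal/mol of electronic energy to distort partner A, the 26.3 kcal/mol of electronic energy to distort partner B and the electronic interaction energy of -14.1 kcal/mol between them add up to the barrier of 15.6 kcal/mol in electronic energy above the separated molecules at B3LYP-D3(BJ)/def2-SVP in the gas phase. The climb itself comes out of the calculation as a 29.8 kcal/mol barrier in free energy (harmonic, 1 atm) above the separated molecules at PBE0-D3(BJ)/def2-SVP//B3LYP-D3(BJ)/def2-SVP in the gas phase. The blind forecast of 32.0 kcal/mol for the barrier in free energy (harmonic, 1 atm) above the separated molecules at PBE0-D3(BJ)/def2-SVP//B3LYP-D3(BJ)/def2-SVP in the gas phase came out 2.2 kcal/mol too high. This step's electronic barrier is better taken from ωB97M-V/def2-TZVP, which on the same geometries gives 29.4 kcal/mol.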